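The forecaster's first thought on seeing the structures was that the furan ring would be the nucleophile. The step as drawn is `CO[c:9]1[cH:4][cH:2]o[cH:3]1.C1COC(C[CH:8]=[O:5])O1>>CO[C:9]1=[CH:4][C@H:2]2O[C@@H:3]1[O:5][C@@H:8]2CC1OCCO1`. As drawn, from left to right, this step is a hetero-Diels-Alder reaction of a diene with a heterodienophile. Partner A is `CO[c:9]1[cH:4][cH:2]o[cH:3]1`, which bears C2, C3, C4 and C9, and partner B is `[O:5]=[CH:8]CC1OCCO1`, which bears O5 and C8.

Two bonds form, C2-C8 and C3-O5. C2 and C3 are the ring carbons on either side of the ring oxygen. C9 bears the methoxy group, and C4 stands between C2 and C9. C8 is the aldehyde carbon and O5 its oxygen. The chain on C8 ends in a five-membered ring with two oxygen atoms. As drawn, C4-C9 rises to a double bond, while C2-C4, C9-C3 and C8-O5 each drop to a single bond. In the product, C2 and C3 are joined by three bridges: the old ring oxygen, C4 with C9, and C8 with O5.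

The forecaster reasoned that the ring oxygen and the methoxy group on C9 would push electron density toward C2 and C3. It reasoned that C8 would be the electrophilic end of the carbonyl group and that O5 would be its nucleophilic end. The forecaster concluded that this polarity would carry the C2-C8 bond well ahead of the C3-O5 bond. It expected a compact C2-C8 distance at the transition state and a distinctly longer C3-O5 distance. The forecaster argued that the barrier would have to pay for the ring giving up its stabilisation. It argued that the aldehyde would have no Lewis acid to activate it. Joining two molecules should also carry an entropic penalty in the free energy. The methoxy group was thought to ease the climb somewhat. With one bond advanced and the other lagging, the forecaster concluded that the transition state would be central overall.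

Now the optimised structure. The calculation follows the exo path, and at its transition state the reacting atoms form a ring of six atoms. Start with the carbon-carbon contact, where the saddle point has C2-C8 measuring 1.86 Å at the transition state. The forecast of 2.05 Å for C2-C8 is 0.19 Å longer than the calculated value. Next comes the carbon-oxygen contact, with C3-O5 measuring 2.05 Å. The forecast of 2.45 Å for C3-O5 is 0.40 Å longer than the calculated value. For scale, the two new bonds end up as C2-C8 measuring 1.57 Å at the product end of the path and C3-O5 measuring 1.44 Å.

Lengths are one measure of the bonding at the saddle point, and bond orders are another. The charges are IAO charges and the bond orders are of Wiberg's kind, in the IAO basis, at B3LYP-D3(BJ)/def2-SVP. The two new bonds stand at C2-C8 with a bond order of 0.60 at the transition state and C3-O5 with a bond order of 0.35. The old ring bonds show C4-C9 with a bond order of 1.51, C2-C4 with a bond order of 1.20 and C9-C3 with a bond order of 1.19. The carbonyl group has C8-O5 with a bond order of 1.33. C2-C8 has covered 63% of the way to its product bond order, and C3-O5 has covered 38% of the way to its product bond order. On average the two forming bonds stand at 51% of their change in bond order, with a synchronicity of 0.75 at the transition state. As to the overall position of this saddle point, the blind forecast that the transition state would be central holds: this is a central transition state. The path runs in one stage. The saddle point itself has a single imaginary frequency of 501i cm-1. Along that vibration, C2-C8 makes up 60% of the stretching of the two forming bonds in the imaginary mode, and C3-O5 makes up 40% of the stretching of the two forming bonds in the imaginary mode.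

Now the charges, atom by atom. The aldehyde carbon has 0.28 e on C8 at the reactant end of the path and 0.13 e on C8 at the transition state. Its oxygen has -0.39 e on O5 at the reactant end of the path and -0.51 e on O5 at the transition state. The ring carbon that meets this oxygen has -0.09 e on C3 at the reactant end of the path and 0.12 e on C3 at the transition state. The ring carbon that meets the aldehyde carbon has 0.02 e on C2 at the reactant end of the path and 0.04 e on C2 at the transition state.

That leaves the energies. The setting, unless another is named: free energy (harmonic, 1 M), ωB97M-V/def2-TZVP//B3LYP-D3(BJ)/def2-SVP, the gas phase, with a barrier measured from the separated molecules. The two molecules offer two pairs of frontier orbitals to compare, and the gap from the HOMO of partner A to the LUMO of partner B at B3LYP-D3(BJ)/def2-SVP, 5.2 eV, is smaller than the gap from the HOMO of partner B to the LUMO of partner A at B3LYP-D3(BJ)/def2-SVP, 7.1 eV. Bending each partner into its saddle-point shape costs energy, and the electronic distortion energy of partner A at B3LYP-D3(BJ)/def2-SVP in the gas phase, 28.4 kcal/mol, is larger than that of partner B, 21.1 kcal/mol. The 28.4 kcal/mol of electronic energy to distort partner A, the 21.1 kcal/mol of electronic energy to distort partner B and the electronic interaction energy of -26.7 kcal/mol between them add up to the barrier of 22.8 kcal/mol in electronic energy above the separated molecules at B3LYP-D3(BJ)/def2-SVP in the gas phase. Over the whole step, the calculation has a reaction energy that comes to 9.2 kcal/mol in free energy (harmonic, 1 M) between the separate, relaxed molecules of the two sides at ωB97M-V/def2-TZVP//B3LYP-D3(BJ)/def2-SVP in the gas phase. The remaining question is how high the step stands, and the calculation arrives at a 37.7 kcal/mol barrier in free energy (harmonic, 1 M) above the separated molecules at ωB97M-V/def2-TZVP//B3LYP-D3(BJ)/def2-SVP in the gas phase. The blind forecast of 32.0 kcal/mol for the barrier in free energy (harmonic, 1 M) above the separated molecules at ωB97M-V/def2-TZVP//B3LYP-D3(BJ)/def2-SVP in the gas phase lies 5.7 kcal/mol under the calculated value.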